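Let us put the two partners on the board and read what is drawn. The first is `N[C:7](O)=[O:6]`: its carbon C7 carries an amino group, a hydroxyl group and the doubly bonded oxygen O6. The second is `C[C:1](C)=[CH2:4]`: C1 bears two methyl groups, and C4 is a bare methylene end. The product is `C[C:1]1(C)[O:6][C@:7](N)(O)[CH2:4]1`, a ring of four atoms made of C1, O6, C7 and C4. Two new bonds are needed. C4-C7 forms, and C1-O6 forms. C1-C4 drops to a single bond, and C7-O6 drops to a single bond. The reacting atoms form a ring of four atoms at the transition state as well.

What would one expect from the drawing alone? The forecaster reasoned that a symmetric closure of two pi bonds into a four-ring should be disfavoured, so the path would have to lean toward a polar course. It reasoned that the alkene would attack through the methylene end, because positive charge would then build on the carbon with the two methyl groups. The forecaster thought that the amino and hydroxyl groups should make the carbonyl carbon a poor electrophile. It therefore expected the carbon-carbon bond to change before the carbon-oxygen bond, with the oxygen expected to swing in afterwards in a second stage. The forecaster argued that the barrier should be high, since two pi bonds would be spent on a four-membered ring. It also expected a late transition state.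

Now we walk the path, and we need conventions: energies are given in electronic energy at B3LYP-D3(BJ)/def2-SVP in the gas phase, unless something else is named, and a barrier is counted from the complex of the two partners; bond orders are Wiberg bond orders in the IAO basis.

We start near the reactant end and look at the two gaps that must close. There, 4% into the stretch of the path in which the bonds change, the electronic energy at B3LYP-D3(BJ)/def2-SVP in the gas phase stands at 39.7 kcal/mol above the complex of the two partners; C4-C7 is 2.21 Å long (bond order 0.09), C1-O6 is 2.28 Å long (0.02).

How high does the profile go from here? The calculation gives a barrier of 63.2 kcal/mol in electronic energy above the complex of the two partners at B3LYP-D3(BJ)/def2-SVP in the gas phase. On the same geometries the calculation gives a barrier of 62.0 kcal/mol in electronic energy above the complex of the two partners at ωB97M-V/def2-TZVP//B3LYP-D3(BJ)/def2-SVP in the gas phase. On the height, the blind forecast of 44.0 kcal/mol for the barrier in electronic energy above the complex of the two partners at B3LYP-D3(BJ)/def2-SVP in the gas phase came out 19.2 kcal/mol too low.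

Where does the top lie along the stretch? The calculation finds that the transition state lies at 39% of the stretch of the path in which the bonds change. On the position, the blind forecast that the transition state would be late does not hold: judged by how far the bond changes have come, the transition state is early.

Next we look beyond the top, again at the same two contacts across the ring. There, 75% into the stretch of the path in which the bonds change, the electronic energy at B3LYP-D3(BJ)/def2-SVP in the gas phase stands at 43.4 kcal/mol above the complex of the two partners; C4-C7 is 1.62 Å long (bond order 0.88), C1-O6 is 1.85 Å long (0.67).

How many stages does the path have? On the shape, the blind forecast that the path would run in two stages does not hold: the path runs in one stage.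

That leaves the sequence of the two new bonds. At the top of the profile, at the transition state, C1-O6 is less advanced than C4-C7. On the sequence along the whole path, the blind forecast that C4-C7 would change before C1-O6 along the path has the numbers leaning in its favour: they put C4-C7 ahead, though not by enough on every measure for a firm call.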